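The bonds to be made and broken between the labelled atoms stand in the reaction as drawn: `CC(C)C/[C:9]([CH:8]=[CH2:5])=[CH:2]/[C:4](C)=[C:3]=O>>CC(C)C[C:9]1=[CH:8][CH2:5][C:3](=O)[C:4](C)=[CH:2]1`. As drawn, from left to right, this step is a six-electron ring closure of a dienylketene to a cyclohexa-2,4-dienone. The reactant is an open chain of six carbon atoms that runs from C5 through C8, C9, C2 and C4 to C3. C5 is a terminal methylene carbon, double-bonded to C8, which carries one hydrogen. C9 is double-bonded to C2 and carries an isobutyl group; C2 carries one hydrogen. As drawn, C8 and C4 stand on the same side of the double bond between C9 and C2, and the isobutyl group stands on the side opposite C4. C4 carries a methyl group and is double-bonded to C3. C3, the ketene carbon, bears no hydrogen and has a second double bond, to the oxygen atom. The two ends of the chain, C5 and C3, are the atoms that join: C3-C5 is the one new bond, and it closes a six-membered ring. No bond between two atoms is lost altogether. C8-C5 drops to a single bond, C2-C9 drops to a single bond, and C3-C4 drops to a single bond. C9-C8 rises to a double bond, and C4-C2 rises to a double bond. The product, `C[C:4]1=[CH:2][C:9](CC(C)C)=[CH:8][CH2:5][C:3]1=O`, is a ring ketone: C3 bears the oxygen atom between C4 and C5, C5 is a ring methylene carbon, and the methyl group on C4 and the isobutyl group on C9 now stand on ring double bonds. Gas phase, electronic energies, barriers from the reactant at its lowest located minimum; the geometries come from B3LYP-D3(BJ)/def2-SVP. This step's barrier reads 10.3 kcal/mol at B3LYP-D3(BJ)/def2-SVP and 11.5 kcal/mol at B3LYP-D3(BJ)/def2-TZVP, a move by +1.2 kcal/mol. In its class, 83 steps computed alike, the same change comes to +1.3 kcal/mol in the median and to between +0.9 kcal/mol and +1.8 kcal/mol in eight of ten: this step lies inside that span. What to allow for on a next step of this class computed alike: 0.5 kcal/mol around the barrier at B3LYP-D3(BJ)/def2-SVP with the class's median added, as in eight of ten or more of these steps. For this step too the sum came within the allowance: 11.6 kcal/mol, 0.1 kcal/mol from its barrier at B3LYP-D3(BJ)/def2-TZVP; without the median added the miss is 1.2 kcal/mol; this step is one of the 83 steps counted.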